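`C=[C:3]=[C:8](N)[CH:7](C)[C:6](N)=O`

The forecaster thought first of a shift of the carbamoyl carbon C6 along a chain of three carbons. The reactant `C=[C:3]=[C:8](N)[CH:7](C)[C:6](N)=O` carries that carbon on C7, a saturated carbon that also bears a methyl group and is joined to C8. C8 bears an amino group and is doubly bonded to C3, the central carbon of the allene unit, which is in turn doubly bonded to a terminal methylene carbon. In the product `C=[C:3]([C:6](N)=O)/[C:8](N)=[CH:7]\C` the carbamoyl group stands on C3. Read off the drawn structures, C6-C7 breaks and C6-C3 forms, C8-C3 drops to a single bond, and C8-C7 rises to a double bond. The reacting atoms C6, C7, C8 and C3 close a ring of four atoms at the transition state.

The forecaster reasoned that C6 would have to bridge C7 and C3 across the intervening C8. It pictured a migrating carbon partly bonded to both ends at once. Such an arrangement was thought to offer poor orbital overlap, so the forecaster expected an intrinsically costly step. The substituents were expected to give some relief. The forecaster argued that the amino group on C8 would support positive character arising as the old bond loosens, and that the carbonyl and the amide nitrogen on C6 would let that carbon take up or release charge. It thought the methyl group on C7 would add a small contribution of the same kind. The forecaster concluded that the barrier should lie above that of ordinary pericyclic steps and below that of plain bond homolysis. On the geometry, the forecaster reasoned that both partial bonds belong to the same migrating carbon and that both ends are carbon, so the two distances should be almost alike and both clearly stretched. The forecaster judged that the four-centre arrangement would force both bonds to be partly made at once, so the transition state was expected to be central.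

The geometry of the saddle point comes next. The bond that has to break starts from a C6-C7 distance of 1.54 Å at the reactant end of the path. In the optimised saddle point the same pair of atoms shows a C6-C7 distance of 1.96 Å at the transition state. For this bond, the forecast of 2.10 Å for C6-C7 came out 0.14 Å too long, which counts as a hit. The new bond shows a C6-C3 distance of 1.94 Å, on its way to a C6-C3 distance of 1.51 Å at the product end of the path. The blind forecast of 2.15 Å for C6-C3 at the transition state came out 0.21 Å too long.

How far the electrons have moved is a separate question from the distances. A convention is needed for it: by bond order is meant the Wiberg bond order in the IAO basis, by charge the IAO charge, at B3LYP-D3(BJ)/def2-SVP. The calculation assigns a bond order of 0.47 for C6-C7 at the transition state and a bond order of 0.48 for C6-C3. The two bonds of the carbon chain under the migrating group have a bond order of 1.15 for C8-C7 and a bond order of 1.12 for C8-C3. Expressed as progress, C6-C7 has made 50% of its change in bond order, and C6-C3 has made 49% of its change in bond order. As to the place of the saddle point along the path, the blind forecast that the transition state would be central holds: this is a central transition state. The charges tell where electron density collects. The migrating carbon has a charge of 0.43 e on C6 at the reactant end of the path and a charge of 0.43 e on C6 at the transition state. The carbon it leaves goes from a charge of -0.14 e on C7 at the reactant end of the path to a charge of -0.23 e on C7 at the transition state. The carbon it reaches goes from a charge of -0.09 e on C3 at the reactant end of the path to a charge of -0.18 e on C3 at the transition state. Along the whole course, the path runs in one stage.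

What remains is the height of the saddle point, and a convention comes with it: unless something else is named, an energy here is an electronic energy at ωB97M-V/def2-TZVP on geometries from B3LYP-D3(BJ)/def2-SVP in the gas phase, and a barrier is counted from the minimum at the reactant end of the path. The two minima are separated by a reaction energy in electronic energy between the minima at the two ends of the path at ωB97M-V/def2-TZVP//B3LYP-D3(BJ)/def2-SVP in the gas phase that comes to -11.7 kcal/mol. The method that supplied the geometries yields a barrier of 65.9 kcal/mol in electronic energy above the minimum at the reactant end of the path at B3LYP-D3(BJ)/def2-SVP in the gas phase. A second functional on the same structures returns a barrier of 67.6 kcal/mol in electronic energy above the minimum at the reactant end of the path at M06-2X/def2-TZVP//B3LYP-D3(BJ)/def2-SVP in the gas phase. The reference method of this account leads to a barrier of 67.3 kcal/mol in electronic energy above the minimum at the reactant end of the path at ωB97M-V/def2-TZVP//B3LYP-D3(BJ)/def2-SVP in the gas phase. Set against this value, the blind forecast of 37.0 kcal/mol for the barrier in electronic energy above the minimum at the reactant end of the path at ωB97M-V/def2-TZVP//B3LYP-D3(BJ)/def2-SVP in the gas phase came out 30.3 kcal/mol too low.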